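You asked how this molecule moves, so here it is: `C1CN(CCO1)S(=O)(c1cc(N[C:6]([C@@H:8]2[C:7]([CH2:4][CH2:2][CH2:3][CH2:1]2)([CH3:5])[CH3:9])=O)ccc1C)=O`. Start at the morpholine ring. Its nitrogen carries a sulfonyl group, and the sulfur of that group sits on a benzene ring, beside a methyl group. Across the benzene ring from that methyl, an amide nitrogen leads to the carbonyl carbon C6, and C6 is bonded to C8 of a saturated carbon ring. From C8 the ring runs C8-C1-C3-C2-C4-C7, and C7 closes back onto C8. C7 carries the methyl groups C5 and C9, while C8 carries the whole amide arm and a hydrogen. The motion is a cyclohexane ring passing out of its chair. The amide arm and the benzene ring beyond it ride along on C8 as passengers. OrbMol v2 (a neural network potential) gave the energies and structures. The drawing fixes the bonds and the configuration at C8, yet it leaves the shape of the ring open. Which way do C6, C5 and C9 point in the chair? In the chair, C6 on C8 is equatorial, C9 on C7 is axial and C5 on C7 is equatorial. Is this chair the lower of the pair? Whether this chair is the lower of the two was not computed. Where does the ring go from there? The ring starts as a chair and finishes as a twist-boat. The total pucker of the ring goes from 0.58 Å in the chair to 0.60 Å in the transition structure and to 0.77 Å in the twist-boat. The potential mimics ωB97M-V in def2-TZVPD. How tall is the climb to the saddle point? Energies are gas-phase electronic energy, measured from the starting minimum, if nothing else is said. The step carries a barrier of 10.9 kcal/mol in electronic energy, alongside a free energy barrier of 10.8 kcal/mol at 298 K (low modes after Grimme). The path was traced from one starting conformer. Where does the twist-boat end up on that scale? The second minimum sits 6.7 kcal/mol above the first in electronic energy. The free energy of the step at 298 K comes to 6.7 kcal/mol. The twist-boat then faces a barrier of 4.2 kcal/mol in electronic energy for the way back. This is the first leg of a ring inversion; the way on to the other chair was not computed.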